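Which groups sit on the reacting atoms? In `CS(=O)(=O)[N:8]=[N+:5]=[N-:1].COC(=O)[C:6]#[C:9]C(F)(F)F>>COC(=O)[c:6]1[n:1][n:5][n:8](S(C)(=O)=O)[c:9]1C(F)(F)F`, a methanesulfonyl group sits on N8 of the azide, a methyl ester group on C6 of the alkyne and a trifluoromethyl group on C9.

The step drawn here, read from left to right, is a 1,3-dipolar cycloaddition of an azide to an alkyne.

What are the two molecules? `CS(=O)(=O)[N:8]=[N+:5]=[N-:1]` is methanesulfonyl azide: a sulfur atom carries two oxygens, a methyl group and N8, and the three nitrogens run in a chain from N8 through N5 to the terminal N1. N5 carries a formal positive charge and N1 a formal negative charge. `COC(=O)[C:6]#[C:9]C(F)(F)F` is a methyl ester of an alkyne: C6 and C9 are joined by a triple bond, and neither carries a hydrogen.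

Which bonds change? Two bonds form. N8-C9 forms between the nitrogen that bears the sulfonyl group and the carbon that bears the trifluoromethyl group. N1-C6 forms between the terminal nitrogen and the carbon that bears the ester group.

What does the product look like? `COC(=O)[c:6]1[n:1][n:5][n:8](S(C)(=O)=O)[c:9]1C(F)(F)F` is a triazole with a five-membered ring of C6, N1, N5, N8 and C9, and it carries no formal charge. C9-C6, a triple bond in the alkyne, is a ring bond here, and so is N5-N1, drawn double in the azide. N8 has three neighbours: N5, C9 and the sulfur atom.

The level is B3LYP-D3(BJ)/def2-SVP throughout, and the kind of energy is electronic; barriers are heights above the separated molecules; nothing was optimised in a solvent model: the gas-phase geometries are kept, and the energy in such a model is computed on them as they are. This step's barrier is 11.1 kcal/mol in the gas phase and 11.9 kcal/mol in a conductor-like polarizable continuum model of toluene: the change of medium shifts the barrier by +0.8 kcal/mol. Among the steps counted for the class, 486 in all, the median shift of the barrier is +1.1 kcal/mol; eight of ten lie between +0.6 kcal/mol and +1.7 kcal/mol; this step, itself counted, lies within that span. With a further step of the class in view, the barrier in the conductor-like model of toluene is estimated as the one in the gas phase plus 1.1 kcal/mol; that estimate has a margin of 0.6 kcal/mol, the span's greatest distance from the median; the margin is on the shift alone, not on how true the continuum model is; at 0.6 kcal/mol the margin is over half of the median's 1.1 kcal/mol: the rule says which way the barrier shifts rather than how far. On the present step 11.1 kcal/mol plus 1.1 kcal/mol comes out at 12.2 kcal/mol; in the conductor-like model of toluene the calculation finds 11.9 kcal/mol; the gap, 0.3 kcal/mol, lies inside the margin; with nothing added the gap would be 0.8 kcal/mol.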